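`CC[B:2](CC)[CH2:8]/[CH:6]=[CH:7]/COC`

Let us start with what is on the board. On the left, B2 carries two ethyl groups and the methylene carbon C8; C8 is bonded to C6, C6 is double-bonded to C7, and C7 bears the methoxymethyl group. We write the reaction in full: `CC[B:2](CC)[CH2:8]/[CH:6]=[CH:7]/COC>>CC[B:2](CC)[C@@H:7](COC)[CH:6]=[CH2:8]`. As drawn, from left to right, this step is a 1,3-borotropic shift of an allylboron compound. Reading the two sides, B2-C7 forms and B2-C8 breaks; C6-C7 drops to a single bond and C8-C6 rises to a double bond. So we trade a trans internal alkene with two substituents for a terminal alkene with one, and boron moves from a primary carbon to a secondary one.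

The forecaster reasoned that the empty p orbital on boron could overlap with the alkene while B2 stayed attached to C8. It reasoned that boron would keep partial bonding to both ends, and that no charge separation would build up. The forecaster thought the methoxymethyl group on C7 would slightly hinder the approach of boron. The forecaster concluded that the shift should be easy. For the energy of the whole step, the forecaster argued that losing alkene substitution would cost energy. It assumed that boron on the secondary carbon would add a further cost, and that a weak attraction between boron and the ether oxygen would offset this only in part. It concluded that the step should be uphill.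

Now we need energies on the board. Energies are given in electronic energy at ωB97M-V/def2-TZVP//B3LYP-D3(BJ)/def2-SVP in the gas phase, unless something else is named, and a barrier is counted from the reactant at its lowest located minimum. The calculation gives a barrier of 11.2 kcal/mol in electronic energy above the reactant at its lowest located minimum at ωB97M-V/def2-TZVP//B3LYP-D3(BJ)/def2-SVP in the gas phase. As for the height of the saddle point, the blind forecast of 16.0 kcal/mol for the barrier in electronic energy above the reactant at its lowest located minimum at ωB97M-V/def2-TZVP//B3LYP-D3(BJ)/def2-SVP in the gas phase came out 4.8 kcal/mol too high.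

Let us walk through the kinds of energy. The first entry beside it is a barrier of 12.8 kcal/mol in electronic energy with zero-point energy above the reactant at its lowest located minimum at ωB97M-V/def2-TZVP//B3LYP-D3(BJ)/def2-SVP in the gas phase. Then comes a barrier of 11.8 kcal/mol in enthalpy above the reactant at its lowest located minimum at ωB97M-V/def2-TZVP//B3LYP-D3(BJ)/def2-SVP in the gas phase. The free energy of activation is the difference in free energy between the saddle point and the reactant, the quantity that enters a rate expression. We write down a barrier of 15.4 kcal/mol in free energy (harmonic, 1 atm) above the reactant at its lowest located minimum at ωB97M-V/def2-TZVP//B3LYP-D3(BJ)/def2-SVP in the gas phase. The switch of standard state brings us to a barrier of 15.4 kcal/mol in free energy (harmonic, 1 M) above the reactant at its lowest located minimum at ωB97M-V/def2-TZVP//B3LYP-D3(BJ)/def2-SVP in the gas phase. The treatment of the low modes gives a barrier of 14.3 kcal/mol in free energy (low modes after Grimme, 1 atm) above the reactant at its lowest located minimum at ωB97M-V/def2-TZVP//B3LYP-D3(BJ)/def2-SVP in the gas phase. Its partner on the other standard state is a barrier of 14.3 kcal/mol in free energy (low modes after Grimme, 1 M) above the reactant at its lowest located minimum at ωB97M-V/def2-TZVP//B3LYP-D3(BJ)/def2-SVP in the gas phase.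

Now the level of theory. With the saddle point and the minima on both sides kept as optimised at B3LYP-D3(BJ)/def2-SVP, the barrier in electronic energy above the reactant at its lowest located minimum in the gas phase comes to 13.6 kcal/mol at B3LYP-D3(BJ)/def2-SVP, 9.4 kcal/mol at M06-2X/6-311+G(d,p), 9.5 kcal/mol at PBE0-D3(BJ)/def2-TZVP and 11.2 kcal/mol at ωB97M-V/def2-TZVP. In electronic energy in the gas phase, the change from B3LYP-D3(BJ)/def2-SVP to M06-2X/6-311+G(d,p)//B3LYP-D3(BJ)/def2-SVP lowers the barrier, counted from the reactant at its lowest located minimum, by 4.2 kcal/mol. In the same way, in electronic energy in the gas phase, the change from B3LYP-D3(BJ)/def2-SVP to PBE0-D3(BJ)/def2-TZVP//B3LYP-D3(BJ)/def2-SVP lowers the barrier, counted from the reactant at its lowest located minimum, by 4.1 kcal/mol.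

Where does the step lead? The path ends at a reaction energy of 2.9 kcal/mol in electronic energy between the minima at the two ends of the path at ωB97M-V/def2-TZVP//B3LYP-D3(BJ)/def2-SVP in the gas phase. We also note a reaction energy of 3.1 kcal/mol in electronic energy between the minima at the two ends of the path at B3LYP-D3(BJ)/def2-SVP in the gas phase. Last we record a reaction energy of 0.7 kcal/mol in electronic energy between the separate, relaxed molecules of the two sides at ωB97M-V/def2-TZVP//B3LYP-D3(BJ)/def2-SVP in the gas phase. The blind forecast of 3.0 kcal/mol for the reaction energy in electronic energy between the separate, relaxed molecules of the two sides at ωB97M-V/def2-TZVP//B3LYP-D3(BJ)/def2-SVP in the gas phase came out 2.3 kcal/mol too high.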